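Groups at the reacting atoms, straight from the drawing: `[CH3:7][OH:1].C[C:9](C)=[N:3]CC#N>>[CH2:7]=[O:1].C[CH:9](C)[NH:3]CC#N`. The step drawn here, read from left to right, is an uncatalysed transfer of two hydrogens from an alcohol to an imine.

Alcohol side: `[CH3:7][OH:1]` is methanol. Its carbon, C7, carries O1 and three hydrogens. One of the three, H7, takes part in the step, and the other two stay on C7. O1 carries H1 and has no substituent beyond that hydrogen and C7.

Imine side: `C[C:9](C)=[N:3]CC#N` has its carbon-nitrogen double bond between C9 and N3. C9 carries two methyl groups and no hydrogen. N3 has no hydrogen either, and its one substituent beyond C9 is a cyanomethyl group: a methylene joined to N3, with the cyano group on that methylene. The cyano group is therefore one carbon removed from N3, and none of its bonds is among those that change. Neither molecule has a ring or a formal charge.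

Now the bonds. H7-C7 breaks and H7-C9 forms, which carries H7 from the methanol carbon to the imine carbon. O1-H1 breaks and H1-N3 forms, which carries H1 from oxygen to nitrogen. Between the heavy atoms, C7-O1 rises to a double bond and C9-N3 drops to a single bond. No bond forms between a heavy atom of one molecule and a heavy atom of the other, so two molecules go in and two come out.

What is new on the right: formaldehyde, `[CH2:7]=[O:1]`, with two hydrogens on C7 and none on O1, and the amine `C[CH:9](C)[NH:3]CC#N`, whose C9 now bears the former H7 beside its two methyl groups and whose N3 now bears the former H1 beside the cyanomethyl group.

The geometries come from B3LYP-D3(BJ)/def2-SVP; the barriers, electronic energies in the gas phase, count from the separated molecules. The barrier of this step: 18.8 kcal/mol at B3LYP-D3(BJ)/def2-SVP; 25.3 kcal/mol at B3LYP-D3(BJ)/def2-TZVP; the move, +6.5 kcal/mol. Over 92 steps of the class, computed alike, that change has a median of +5.8 kcal/mol; its middle eight tenths run from +5.0 kcal/mol to +6.7 kcal/mol: this step lies inside that span. What to allow for on a next step of this class computed alike: 0.9 kcal/mol around the barrier at B3LYP-D3(BJ)/def2-SVP with the class's median added, as in eight of ten or more of these steps. This step's own sum, 24.6 kcal/mol, misses its barrier at B3LYP-D3(BJ)/def2-TZVP by 0.7 kcal/mol: within the allowance; without the median added the miss is 6.5 kcal/mol; this step is itself among the 92 steps counted.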